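On seeing `C[N+:6](=[CH2:9])[N-:3]C(=O)C(F)(F)F.C=CC[CH:4]=[CH2:2]>>C=CC[C@H:4]1[CH2:9][N:6](C)[N:3](C(=O)C(F)(F)F)[CH2:2]1` the forecaster thought of C9 as the electrophilic end. It expected C9 to carry the largest coefficient of the empty orbital. It reasoned that C4 would be the more electron-rich alkene carbon since positive charge could be stabilised there by the allyl chain, but this is probably mistaken, as such stabilisation points to the terminal C2 as the more electron-rich carbon.

The step drawn here, read from left to right, is a 1,3-dipolar cycloaddition of an azomethine imine to an alkene.

Partner A is `[CH2:9]=[N+:6](C)[N-:3]C(=O)C(F)(F)F`, which bears N3, N6 and C9, and partner B is `C=CC[CH:4]=[CH2:2]`, which bears C2 and C4. Read the drawing atom by atom. N6 carries a methyl group and is double-bonded to C9, a methylene end. N3 is bonded to N6 and carries the trifluoroacetyl group. In the other molecule C2 is the methylene end of the reacting double bond, and C4 bears the allyl chain. The double bond inside that chain stays as drawn. Two bonds form, C9-C4 and N3-C2. C9-N6 drops to a single bond, and C4-C2 drops to a single bond. The product `C=CC[C@H]1CN(C)N(C(=O)C(F)(F)F)C1` has a five-membered ring with two adjacent nitrogens, and the allyl chain hangs from that ring.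

The forecaster reasoned that the trifluoroacetyl group would pull electron density away from N3. It thought N3 would be a weaker nucleophile for that reason. The forecaster expected the carbon-carbon bond to be clearly shorter than the nitrogen-carbon bond at the transition state.

The forecaster reasoned that an unactivated alkene and a dipole stabilised by its acyl group would fix the electronic part of the barrier. It expected the loss of freedom as two molecules combine to add an entropic penalty on top. Those two parts should make up its figure for the free-energy barrier.

The forecaster judged that both forming bonds would still be long against their final values. It expected the two pi bonds to be substantially disturbed by then. It concluded that the transition state would be central.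

The calculation traces the path from the two molecules to the ring, and along the path the bonds change in one stage. For a synthetic chemist the geometry is the easiest thing to picture, and it comes next. The optimised structure has a C9-C4 distance of 2.22 Å at the transition state. The forecast of 2.22 Å for C9-C4 turned out exactly right, which counts as a hit. On the nitrogen side, the structure shows an N3-C2 distance of 2.30 Å. The forecast of 2.40 Å for N3-C2 turned out 0.10 Å too long, which counts as a hit. The closed ring gives the yardstick, with a C9-C4 distance of 1.54 Å at the product end of the path and an N3-C2 distance of 1.48 Å.

How far has the bonding come? By bond order is meant the Wiberg bond order in the IAO basis, by charge the IAO charge, at B3LYP-D3(BJ)/def2-SVP. The structure has C9-C4 with a bond order of 0.35 at the transition state and N3-C2 with a bond order of 0.26. Beside them stand C9-N6 with a bond order of 1.41 and C4-C2 with a bond order of 1.57, the two bonds drawn double at the start. The share of the change already made is the plainer way to put it. C9-C4 has made 34% of its change in bond order at the transition state, and N3-C2 has made 26% of its change in bond order. On average the two forming bonds stand at 30% of their change in bond order. The blind forecast that the transition state would be central does not hold: the saddle point is early.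

Now the orbitals of the two molecules. Partner A has the HOMO of partner A at -6.7 eV at B3LYP-D3(BJ)/def2-SVP and the LUMO of partner A at -2.4 eV at B3LYP-D3(BJ)/def2-SVP. Partner B has the HOMO of partner B at -7.0 eV at B3LYP-D3(BJ)/def2-SVP and the LUMO of partner B at -0.2 eV at B3LYP-D3(BJ)/def2-SVP. The gap from the HOMO of partner A to the LUMO of partner B at B3LYP-D3(BJ)/def2-SVP, 6.6 eV, is larger than the gap from the HOMO of partner B to the LUMO of partner A at B3LYP-D3(BJ)/def2-SVP, 4.7 eV.

Then comes the cost of reaching the transition state, and energies need a stated basis. Unless something else is named, barriers are counted from the separated molecules and given in free energy (harmonic, 1 M), in the gas phase, at PBE0-D3(BJ)/def2-TZVP//B3LYP-D3(BJ)/def2-SVP. For the split into distortion and interaction, the 15.0 kcal/mol of electronic energy to distort partner A, the 6.2 kcal/mol of electronic energy to distort partner B and the electronic interaction energy of -15.7 kcal/mol between them add up to the barrier of 5.5 kcal/mol in electronic energy above the separated molecules at B3LYP-D3(BJ)/def2-SVP in the gas phase.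

A chemist choosing a reaction medium asks next about the surroundings. At B3LYP-D3(BJ)/def2-SVP, in electronic energy, the SMD (solvation model based on density) continuum model of toluene in place of the gas phase moves the barrier, counted from the separated molecules, by 0.8 kcal/mol: the two values count as about the same. At B3LYP-D3(BJ)/def2-SVP, in electronic energy, a conductor-like polarizable continuum model of toluene in place of the gas phase raises the barrier, counted from the separated molecules, by 1.4 kcal/mol. At B3LYP-D3(BJ)/def2-SVP, in electronic energy, the SMD (solvation model based on density) continuum model of acetonitrile in place of the gas phase raises the barrier, counted from the separated molecules, by 1.8 kcal/mol. At B3LYP-D3(BJ)/def2-SVP, in electronic energy, a conductor-like polarizable continuum model of acetonitrile in place of the gas phase raises the barrier, counted from the separated molecules, by 2.4 kcal/mol.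

Over the whole step the calculation has a reaction energy of -30.0 kcal/mol between the separate, relaxed molecules of the two sides, in free energy (harmonic, 1 M) at PBE0-D3(BJ)/def2-TZVP//B3LYP-D3(BJ)/def2-SVP in the gas phase. That leaves the height of the barrier in free energy. Level after level on the same structures (the saddle point and the minima on both sides, from B3LYP-D3(BJ)/def2-SVP), the barrier in free energy (harmonic, 1 M) above the separated molecules in the gas phase reads 18.2 kcal/mol at B3LYP-D3(BJ)/def2-SVP, 26.2 kcal/mol at B3LYP/6-31G(d), 20.8 kcal/mol at M06-2X/6-31G(d), 23.2 kcal/mol at ωB97X-D/6-311+G(d,p) and 21.0 kcal/mol at PBE0-D3(BJ)/def2-TZVP. The blind forecast of 26.0 kcal/mol for the barrier in free energy (harmonic, 1 M) above the separated molecules at PBE0-D3(BJ)/def2-TZVP//B3LYP-D3(BJ)/def2-SVP in the gas phase turned out 5.0 kcal/mol too high.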